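`C[C:1](O)=[O:6].C[C:9](O)=[O:8]`

What can be trusted before any calculation is the drawing, so start there. Two identical molecules of `CC(=O)O` meet. Each reacting carbon, C1 in one molecule and C9 in the other, carries a methyl group and a hydroxyl group and is double-bonded to an oxygen: O6 on C1, O8 on C9. The labelled reaction is `C[C:1](O)=[O:6].C[C:9](O)=[O:8]>>C[C@:1]1(O)[O:6][C@:9](C)(O)[O:8]1`. Two bonds form, C1-O8 and O6-C9. C1-O6 drops to a single bond and C9-O8 drops to a single bond. The product `C[C@]1(O)O[C@](C)(O)O1` has a four-membered ring of alternating carbon and oxygen atoms, and each ring carbon bears a methyl group and a hydroxyl group.

At the saddle point, C1, O6, C9 and O8 form a ring of four atoms. That saddle point and the minima on both sides were optimised at B3LYP-D3(BJ)/def2-SVP, and the other two levels are single points on those geometries. A sceptic has two things to ask. How far does the barrier move when the level changes? And what height does each level give it?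

Energies are given in electronic energy at B3LYP-D3(BJ)/def2-SVP in the gas phase, unless something else is named, and a barrier is counted from the separated molecules.

Start with the dispersion term in the geometry's own level. What is that term worth for this saddle point? At B3LYP-D3(BJ)/def2-SVP, in electronic energy, the D3(BJ) dispersion term lowers the barrier, counted from the separated molecules, by 4.3 kcal/mol. Next, what does a change of both functional and basis set do, on the way to M06-2X/def2-TZVP? Going from B3LYP-D3(BJ)/def2-SVP to M06-2X/def2-TZVP//B3LYP-D3(BJ)/def2-SVP, in electronic energy in the gas phase, moves the barrier, counted from the separated molecules, by 0.8 kcal/mol, which counts as about the same.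

Only now can the heights themselves be asked for, each with its level named. On the geometries optimised at B3LYP-D3(BJ)/def2-SVP, the saddle point's and those of the minima on both sides, the barrier in electronic energy above the separated molecules in the gas phase comes to 46.5 kcal/mol at B3LYP-D3(BJ)/def2-SVP, 50.8 kcal/mol at B3LYP/def2-SVP and 47.3 kcal/mol at M06-2X/def2-TZVP.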